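Notes to self on the ring contraction `C=[C:5]1C[N:3]=[C:8](N)[O:6]1>>C=[C:5]1C[N:3]1[C:8](N)=[O:6]`. Start with what the drawing shows. The reactant `C=[C:5]1C[N:3]=[C:8](N)[O:6]1` is a five-membered ring. C5 carries an exocyclic methylene group and sits between the ring oxygen O6 and a ring methylene carbon, and that same methylene carbon is bonded to N3. C8 carries an amino group and is bonded to both N3 and O6, with the double bond drawn to N3. In the product `C=[C:5]1C[N:3]1[C:8](N)=[O:6]`, C5, the ring methylene carbon and N3 make up a three-membered ring, the exocyclic methylene group is still on C5, and N3 now bears a carboxamide group built from C8, O6 and the amino group.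

Bookkeeping of the bonds. C5-N3 forms. C5-O6 breaks. C8-O6 rises to a double bond. C8-N3 drops to a single bond. At the saddle point the reacting atoms C5, N3, C8 and O6 form a ring of four atoms. In effect C5 changes its partner from O6 to N3 while C8 stays attached to both.

The saddle point and the minima on both sides were optimised at B3LYP-D3(BJ)/def2-SVP; the other two levels are single points on those structures. Questions to keep open: how high is the barrier at the level of the geometries, and what do the other two levels give for the same saddle point? How far apart do the product and reactant minima lie at each level?

Convention for everything below: barriers are counted from the minimum at the reactant end of the path; unless something else is named they are given in electronic energy, in the gas phase, at B3LYP-D3(BJ)/def2-SVP.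

Barriers, all three side by side: the barrier in electronic energy above the minimum at the reactant end of the path in the gas phase, always with the saddle point and the minima on both sides as optimised at B3LYP-D3(BJ)/def2-SVP, comes to 66.6 kcal/mol at B3LYP-D3(BJ)/def2-SVP, 70.3 kcal/mol at M06-2X/def2-TZVP and 67.8 kcal/mol at ωB97M-V/def2-TZVP.

Reaction energies next. For the level of the geometries the calculation finds a 19.5 kcal/mol reaction energy in electronic energy between the minima at the two ends of the path at B3LYP-D3(BJ)/def2-SVP in the gas phase. The second level has a 20.0 kcal/mol reaction energy in electronic energy between the minima at the two ends of the path at M06-2X/def2-TZVP//B3LYP-D3(BJ)/def2-SVP in the gas phase. The third comes with a 22.0 kcal/mol reaction energy in electronic energy between the minima at the two ends of the path at ωB97M-V/def2-TZVP//B3LYP-D3(BJ)/def2-SVP in the gas phase.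

Now the shifts against the level of the geometries, in the same order. Going from B3LYP-D3(BJ)/def2-SVP to M06-2X/def2-TZVP//B3LYP-D3(BJ)/def2-SVP, in electronic energy in the gas phase, raises the barrier, counted from the minimum at the reactant end of the path, by 3.6 kcal/mol. Going from B3LYP-D3(BJ)/def2-SVP to ωB97M-V/def2-TZVP//B3LYP-D3(BJ)/def2-SVP, in electronic energy in the gas phase, raises the barrier, counted from the minimum at the reactant end of the path, by 1.2 kcal/mol.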